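The question is how high the barrier of the step `C[C:4](C)=[CH:5][C:6](O)=[C:1]=O.[CH2:2]=[CH2:7]>>C[C:4]1(C)[CH2:7][CH2:2][C:1](=O)[C:6](O)=[CH:5]1` is at each of three levels of theory on one set of geometries.

The ring in which the bonds change is, at the saddle point, a ring of six atoms: C1, C6, C5, C4, C7 and C2. In the open reactant, C1 carries the oxygen of the ketene unit, C6 carries the hydroxyl group, and C4 carries the two methyl groups. Ethene brings in C2 and C7. Two bonds form, C4-C7 and C2-C1. C7-C2, C6-C1 and C4-C5 each drop to a single bond, and C6-C5 rises to a double bond. The closed product therefore holds a carbonyl group at C1, the hydroxyl group on C6 and both methyl groups on C4.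

The saddle point and the minima on both sides were optimised at B3LYP-D3(BJ)/def2-SVP. M06-2X/def2-TZVP and ωB97M-V/def2-TZVP enter as single points on those geometries. What barrier belongs to the step at the level of the geometries? What does each single point give, and what is its shift against that level?

Throughout, barriers are counted from the separated molecules; unless something else is named they are given in electronic energy, in the gas phase, at B3LYP-D3(BJ)/def2-SVP. For the optimised saddle point itself, the calculation gives a 13.8 kcal/mol barrier in electronic energy above the separated molecules at B3LYP-D3(BJ)/def2-SVP in the gas phase. The first single point comes to a 20.2 kcal/mol barrier in electronic energy above the separated molecules at M06-2X/def2-TZVP//B3LYP-D3(BJ)/def2-SVP in the gas phase. Set against B3LYP-D3(BJ)/def2-SVP, M06-2X/def2-TZVP//B3LYP-D3(BJ)/def2-SVP raises the barrier, counted from the separated molecules, by 6.4 kcal/mol, both in electronic energy in the gas phase. The second single point yields a 21.2 kcal/mol barrier in electronic energy above the separated molecules at ωB97M-V/def2-TZVP//B3LYP-D3(BJ)/def2-SVP in the gas phase. Set against B3LYP-D3(BJ)/def2-SVP, ωB97M-V/def2-TZVP//B3LYP-D3(BJ)/def2-SVP raises the barrier, counted from the separated molecules, by 7.4 kcal/mol, both in electronic energy in the gas phase.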